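We start with the bonds that this drawing asks for, `C/[N+:2]([CH2-:4])=[CH:6]/[C:8](C)=O.C[C:5](CC#N)=[CH2:1]>>C[N:2]1[CH2:4][C@@:5](C)(CC#N)[CH2:1][C@H:6]1[C:8](C)=O`: C6-C1 and C4-C5 have to form. On the way to the product, C1-C5 and N2-C6 each drop to a single bond. Let us read the reacting ends off the board. C4 is the carbon with the formal negative charge, bonded to N2, and C6 is double-bonded to N2 and carries the carbonyl carbon C8. In the other molecule, C1 is the methylene end of the double bond, and C5 bears a methyl group and a cyanomethyl arm. So C6 joins C1, C4 joins C5, and N2, C4, C5, C1 and C6 make up a five-membered ring in the product. C5 and C6 are drawn as stereocentres there.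

As drawn, from left to right, this step is a 1,3-dipolar cycloaddition of an azomethine ylide to an alkene.

The saddle point, which is endo and has the C8 carbonyl group s-cis to the reacting N2-C6 double bond, and the minima on both sides were optimised at B3LYP-D3(BJ)/def2-SVP in the gas phase. Every other level we discuss is a single-point energy on those same geometries. How high is the barrier at the geometry's own level? What does each of the other levels do to that figure? And what reaction energy does each level give? One convention for the board: what follows is electronic energy at B3LYP-D3(BJ)/def2-SVP in the gas phase, with each barrier counted from the separated molecules, wherever nothing else is named.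

We begin with a change of basis set alone: going from B3LYP-D3(BJ)/def2-SVP to B3LYP-D3(BJ)/6-31G(d)//B3LYP-D3(BJ)/def2-SVP, in electronic energy in the gas phase, moves the barrier, counted from the separated molecules, by 0.8 kcal/mol: the two values count as about the same. Now another basis set: going from B3LYP-D3(BJ)/def2-SVP to B3LYP-D3(BJ)/def2-TZVP//B3LYP-D3(BJ)/def2-SVP, in electronic energy in the gas phase, raises the barrier, counted from the separated molecules, by 4.4 kcal/mol. Next we change the functional and return to the original basis set: going from B3LYP-D3(BJ)/def2-SVP to PBE0-D3(BJ)/def2-SVP//B3LYP-D3(BJ)/def2-SVP, in electronic energy in the gas phase, lowers the barrier, counted from the separated molecules, by 1.1 kcal/mol. That functional also comes with the other basis set: going from B3LYP-D3(BJ)/def2-SVP to PBE0-D3(BJ)/def2-TZVP//B3LYP-D3(BJ)/def2-SVP, in electronic energy in the gas phase, raises the barrier, counted from the separated molecules, by 2.4 kcal/mol. One level remains: going from B3LYP-D3(BJ)/def2-SVP to ωB97X-D/def2-TZVP//B3LYP-D3(BJ)/def2-SVP, in electronic energy in the gas phase, raises the barrier, counted from the separated molecules, by 5.8 kcal/mol.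

Now the barriers themselves, in the same order. The saddle point starts out with a barrier that comes to 2.0 kcal/mol above the separated molecules, in electronic energy at B3LYP-D3(BJ)/def2-SVP in the gas phase. The next entry on the board is a barrier that comes to 1.2 kcal/mol above the separated molecules, in electronic energy at B3LYP-D3(BJ)/6-31G(d)//B3LYP-D3(BJ)/def2-SVP in the gas phase. Beside it we write a barrier that comes to 9.7 kcal/mol above the complex of the two partners, in electronic energy at B3LYP-D3(BJ)/6-31G(d)//B3LYP-D3(BJ)/def2-SVP in the gas phase. Keep basis-set superposition in mind: with a double-zeta basis, partners that sit close use each other's basis functions, so the complex and the saddle point both come out a few kcal/mol too low relative to the separated molecules. We carry on along the row of levels. The calculation has a barrier that comes to 6.4 kcal/mol above the separated molecules, in electronic energy at B3LYP-D3(BJ)/def2-TZVP//B3LYP-D3(BJ)/def2-SVP in the gas phase. The row continues with a barrier that comes to 0.9 kcal/mol above the separated molecules, in electronic energy at PBE0-D3(BJ)/def2-SVP//B3LYP-D3(BJ)/def2-SVP in the gas phase. Beside that entry stands a barrier that comes to 8.4 kcal/mol above the complex of the two partners, in electronic energy at PBE0-D3(BJ)/def2-SVP//B3LYP-D3(BJ)/def2-SVP in the gas phase. Then comes a barrier that comes to 4.4 kcal/mol above the separated molecules, in electronic energy at PBE0-D3(BJ)/def2-TZVP//B3LYP-D3(BJ)/def2-SVP in the gas phase. The row closes with a barrier that comes to 7.8 kcal/mol above the separated molecules, in electronic energy at ωB97X-D/def2-TZVP//B3LYP-D3(BJ)/def2-SVP in the gas phase.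

Now the reaction energies, for the same step and in the same order. We begin the new row with a reaction energy that comes to -51.3 kcal/mol between the separate, relaxed molecules of the two sides, in electronic energy at B3LYP-D3(BJ)/def2-SVP in the gas phase. Next to it we put a reaction energy that comes to -53.5 kcal/mol between the separate, relaxed molecules of the two sides, in electronic energy at B3LYP-D3(BJ)/6-31G(d)//B3LYP-D3(BJ)/def2-SVP in the gas phase. The following entries are a reaction energy that comes to -44.3 kcal/mol between the separate, relaxed molecules of the two sides, in electronic energy at B3LYP-D3(BJ)/def2-TZVP//B3LYP-D3(BJ)/def2-SVP in the gas phase and a reaction energy that comes to -61.0 kcal/mol between the separate, relaxed molecules of the two sides, in electronic energy at PBE0-D3(BJ)/def2-SVP//B3LYP-D3(BJ)/def2-SVP in the gas phase. The board ends with a reaction energy that comes to -55.5 kcal/mol between the separate, relaxed molecules of the two sides, in electronic energy at PBE0-D3(BJ)/def2-TZVP//B3LYP-D3(BJ)/def2-SVP in the gas phase and a reaction energy that comes to -56.0 kcal/mol between the separate, relaxed molecules of the two sides, in electronic energy at ωB97X-D/def2-TZVP//B3LYP-D3(BJ)/def2-SVP in the gas phase.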